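`COC(=O)[N-:1][N+:7](C)=[CH2:2].C[C:5]#[C:9]c1ccco1`

What does exchanging the methoxy group for a trifluoromethyl group on the acyl unit do to the barrier and the transition state of this ring closure?

Both reactions keep the same alkyne, `C[C:5]#[C:9]c1ccco1`, with its furan ring on C9 and its methyl group on C5. Both also keep the same reacting chain in the other molecule: a methylene end C2 double-bonded to N7, a methyl group on N7, and N1 bonded to N7 and to a carbonyl carbon. The methoxy reaction as drawn is `COC(=O)[N-:1][N+:7](C)=[CH2:2].C[C:5]#[C:9]c1ccco1>>COC(=O)[N:1]1[N:7](C)[CH2:2][C:9](c2ccco2)=[C:5]1C`. Its product `COC(=O)[N:1]1[C:5](C)=[C:9](c2ccco2)[CH2:2][N:7]1C` holds a five-membered ring. In each reaction C2-C9 and N1-C5 form, C2-N7 drops to a single bond, and C5-C9 drops from a triple to a double bond.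

The one difference lies on the carbonyl carbon, which bears a methoxy group in `[CH2:2]=[N+:7](C)[N-:1]C(=O)OC` and a trifluoromethyl group in `[CH2:2]=[N+:7](C)[N-:1]C(=O)C(F)(F)F`. The changed group sits on an atom next to N1, a reacting atom that forms a new bond. How high is the barrier in each member? How long is each new bond at the transition state, and where does each step end?

For the energies, the setting, unless another is named: electronic energy, ωB97M-V/def2-TZVP//B3LYP-D3(BJ)/def2-SVP, the gas phase, with a barrier measured from the separated molecules. In the calculation, going from the methoxy member to the trifluoromethyl member raises the barrier in electronic energy above the separated molecules at ωB97M-V/def2-TZVP//B3LYP-D3(BJ)/def2-SVP in the gas phase by 4.0 kcal/mol, from 6.2 kcal/mol to 10.2 kcal/mol.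

For the transition states, charges are IAO charges and bond orders are Wiberg bond orders in the IAO basis, at B3LYP-D3(BJ)/def2-SVP. The inquiry starts at N1, the atom that carries the acyl unit: how long is N1-C5 in each member? Here N1-C5 at the transition state of the methoxy member, 2.38 Å, is shorter than that bond at the transition state of the trifluoromethyl member, 2.46 Å. And the other new bond? The optimised structures have C2-C9 at the transition state of the methoxy member, 2.27 Å, is longer than that bond at the transition state of the trifluoromethyl member, 2.12 Å. Which of the two new bonds has come further in the trifluoromethyl member? The answer is that at the transition state of the trifluoromethyl member, N1-C5 is less advanced than C2-C9. As for the place of these structures along the path, the transition state is early in both members.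

For the charges on the reacting atoms, the two members are about the same in the charge on C2, the charge on N1 and the charge on C5, all at the transition state. C9 has its own pair of values: the methoxy member shows a charge of -0.14 e on C9 at the transition state of the methoxy member, and the trifluoromethyl member shows a charge of -0.12 e on C9 at the transition state of the trifluoromethyl member.

Where does each step end? Computed for the two products, the reaction energy in electronic energy between the separate, relaxed molecules of the two sides at ωB97M-V/def2-TZVP//B3LYP-D3(BJ)/def2-SVP in the gas phase for the methoxy member, -68.1 kcal/mol, is lower than that for the trifluoromethyl member, -59.4 kcal/mol.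

Does the C2-C9 distance at the transition state go along with the barrier here?

In this pair the lower barrier in electronic energy above the separated molecules at ωB97M-V/def2-TZVP//B3LYP-D3(BJ)/def2-SVP in the gas phase goes with the longer C2-C9 distance at the transition state.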